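The case is best approached from the drawn structures. In `CC(=O)[CH:2]=[N+:8]=[N-:3].C[C:7](CO)=[CH2:4]>>CC(=O)[C@@H:2]1[N:8]=[N:3][CH2:4][C@@:7]1(C)CO`, partner A is `CC(=O)[CH:2]=[N+:8]=[N-:3]`, which bears C2, N3 and N8, and partner B is `[CH2:4]=[C:7](C)CO`, which bears C4 and C7. C2 carries one hydrogen and an acetyl group and is joined to the central nitrogen N8, which in turn is joined to the terminal nitrogen N3. In the alkene, C7 carries a methyl group and a hydroxymethyl group, whereas C4 is a plain methylene end. Two bonds form: C2-C7 is a new bond, and N3-C4 is a new bond. The product `CC(=O)[C@@H]1N=NC[C@@]1(C)CO` is therefore a five-membered ring with a quaternary carbon next to the carbon that bears the acetyl group.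

What would one anticipate from this alone? The forecaster reasoned that the acetyl group pulls electron density out of the diazo unit, so that the filled orbital of the alkene and the empty orbital of the diazo compound should interact most strongly. It reasoned that the terminal nitrogen has the greater weight in that empty orbital. The forecaster argued that a bond between two substituted carbons should develop more slowly than one to a bare methylene, so C2-C7 was expected to be the longer and less developed contact. The forecaster thought that conjugation with the acetyl group would add something to the barrier of an ordinary cycloaddition to a simple alkene.

The optimised saddle point, with the acetyl carbonyl group s-trans to the C2-N8 double bond, has the reacting atoms in a ring of five atoms and shows C2-C7 at 2.27 Å and N3-C4 at 2.14 Å at the transition state. On the carbon-carbon contact, the forecast of 2.35 Å for C2-C7 came out 0.08 Å too long, which counts as a hit. The forecast of 2.15 Å for N3-C4 came out 0.01 Å too long, which counts as a hit.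

How far has each bond come at these distances? For this question, by bond order is meant the Wiberg bond order in the IAO basis, by charge the IAO charge, at B3LYP-D3(BJ)/def2-SVP. The calculation finds that C2-C7 has covered 34% of the way to its product bond order at the transition state, and that N3-C4 has covered 39% of the way to its product bond order. Followed from one end to the other, along the path N3-C4 and C2-C7 change together. As to which bond is the further developed, the blind forecast that N3-C4 would be further along than C2-C7 at the transition state does not hold: at the transition state, N3-C4 and C2-C7 are about equally far along.

What does it cost each partner to take up this shape? A convention is needed here: what follows is electronic energy with zero-point energy at ωB97M-V/def2-TZVP on geometries from B3LYP-D3(BJ)/def2-SVP in the gas phase wherever nothing else is named, with each barrier counted from the separated molecules. In the decomposition, the electronic distortion energy of partner B at B3LYP-D3(BJ)/def2-SVP in the gas phase, 13.9 kcal/mol, is smaller than that of partner A, 27.2 kcal/mol. Against these costs stands an electronic interaction energy of -28.1 kcal/mol between the two distorted partners at the transition state at B3LYP-D3(BJ)/def2-SVP in the gas phase.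

There remains the height of the barrier and its dependence on the method. Across the functionals tried, keeping the structures of the saddle point and of the minima on both sides as B3LYP-D3(BJ)/def2-SVP gave them, the barrier in electronic energy with zero-point energy above the separated molecules in the gas phase is 14.6 kcal/mol at B3LYP-D3(BJ)/def2-SVP, 14.3 kcal/mol at PBE0-D3(BJ)/def2-SVP, 18.9 kcal/mol at PBE0-D3(BJ)/def2-TZVP, 18.5 kcal/mol at ωB97X-D/def2-SVP and 21.4 kcal/mol at ωB97M-V/def2-TZVP. The step ends at a -28.7 kcal/mol reaction energy in electronic energy with zero-point energy between the separate, relaxed molecules of the two sides at ωB97M-V/def2-TZVP//B3LYP-D3(BJ)/def2-SVP in the gas phase. With regard to the height, the blind forecast of 18.0 kcal/mol for the barrier in electronic energy with zero-point energy above the separated molecules at ωB97M-V/def2-TZVP//B3LYP-D3(BJ)/def2-SVP in the gas phase came out 3.4 kcal/mol too low.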